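How high is the barrier of the step `C[C@H:4](c1ncco1)[OH:5].FC[CH:7]=[O:8]>>C[C:4](c1ncco1)=[O:5].FC[CH2:7][OH:8]`, and how does the quoted figure depend on the kind of energy and the starting point of the count?

C4 carries a methyl group, an oxazole ring, the hydroxyl oxygen O5 and the hydrogen H4. C7 carries a fluoromethyl group, the carbonyl oxygen O8 and its own hydrogen. In the same step O5-H5 and H4-C4 break, and H5-O8 and H4-C7 form. C4-O5 rises to a double bond, and C7-O8 drops to a single bond. The step drawn here, read from left to right, is an uncatalysed transfer of two hydrogens from an alcohol to a carbonyl group.

The forecaster reasoned that H4 would have to leave C4 as a hydride-like unit with no metal or acid to polarize the carbonyl group. The oxazole ring should make that departure less favorable, and the methyl group should help a little. The fluoromethyl group should make C7 a better hydride acceptor and raise the energy of the starting aldehyde, which would lower the barrier somewhat. It concluded that the barrier would stay somewhat below the range of unactivated hydride exchanges. For the reaction energy, the forecaster argued that a ketone and a primary alcohol should be more stable than an aldehyde and a secondary alcohol. It also reasoned that consuming a fluorine-destabilized aldehyde and forming a conjugated heteroaryl ketone should make the step run downhill.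

What follows is electronic energy at ωB97M-V/def2-TZVP on geometries from B3LYP-D3(BJ)/def2-SVP in the gas phase, with each barrier counted from the separated molecules, wherever nothing else is named. The calculation finds a 27.3 kcal/mol barrier at ωB97M-V/def2-TZVP//B3LYP-D3(BJ)/def2-SVP in the gas phase, in electronic energy, above the separated molecules. Turning to the height of the climb, the blind forecast of 36.0 kcal/mol for the barrier in electronic energy above the separated molecules at ωB97M-V/def2-TZVP//B3LYP-D3(BJ)/def2-SVP in the gas phase turned out 8.7 kcal/mol too high.

The next kind of energy brings a 25.1 kcal/mol barrier at ωB97M-V/def2-TZVP//B3LYP-D3(BJ)/def2-SVP in the gas phase, in electronic energy with zero-point energy, above the separated molecules. The enthalpy of activation is the enthalpy of the saddle point minus that of the starting molecules, with zero-point and thermal vibrational energy included. Here the saddle point stands at a 24.2 kcal/mol barrier at ωB97M-V/def2-TZVP//B3LYP-D3(BJ)/def2-SVP in the gas phase, in enthalpy, above the separated molecules. Free energy brings a 38.3 kcal/mol barrier at ωB97M-V/def2-TZVP//B3LYP-D3(BJ)/def2-SVP in the gas phase, in free energy (harmonic, 1 atm), above the separated molecules. The treatment of low modes yields a 38.6 kcal/mol barrier at ωB97M-V/def2-TZVP//B3LYP-D3(BJ)/def2-SVP in the gas phase, in free energy (low modes after Grimme, 1 atm), above the separated molecules. The other standard state yields a 36.4 kcal/mol barrier at ωB97M-V/def2-TZVP//B3LYP-D3(BJ)/def2-SVP in the gas phase, in free energy (harmonic, 1 M), above the separated molecules. With both changes in place, the saddle point stands at a 36.7 kcal/mol barrier at ωB97M-V/def2-TZVP//B3LYP-D3(BJ)/def2-SVP in the gas phase, in free energy (low modes after Grimme, 1 M), above the separated molecules.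

The count can also start from the complex that the two molecules form. From that zero the calculation reports a 32.6 kcal/mol barrier at ωB97M-V/def2-TZVP//B3LYP-D3(BJ)/def2-SVP in the gas phase, in electronic energy, above the complex of the two partners. The same zero carries a 30.9 kcal/mol barrier at ωB97M-V/def2-TZVP//B3LYP-D3(BJ)/def2-SVP in the gas phase, in free energy (low modes after Grimme, 1 atm), above the complex of the two partners.

The step ends as follows. The path delivers a -5.1 kcal/mol reaction energy at ωB97M-V/def2-TZVP//B3LYP-D3(BJ)/def2-SVP in the gas phase, in electronic energy, between the minima at the two ends of the path. It also carries a -6.7 kcal/mol reaction energy at B3LYP-D3(BJ)/def2-SVP in the gas phase, in electronic energy, between the minima at the two ends of the path. The two sides show a -5.4 kcal/mol reaction energy at ωB97M-V/def2-TZVP//B3LYP-D3(BJ)/def2-SVP in the gas phase, in electronic energy, between the separate, relaxed molecules of the two sides. The blind forecast of -7.0 kcal/mol for the reaction energy in electronic energy between the separate, relaxed molecules of the two sides at ωB97M-V/def2-TZVP//B3LYP-D3(BJ)/def2-SVP in the gas phase turned out 1.6 kcal/mol too low, which counts as a hit.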